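`O=[N+]([O-])c1cccc([C:5]#[C:3][CH2:6][O:4][CH:1]=[CH2:8])c1`

A: Start with the ring of atoms in which the bonds change: C8, C1, O4, C6, C3 and C5. In the reactant `O=[N+]([O-])c1cccc([C:5]#[C:3][CH2:6][O:4][CH:1]=[CH2:8])c1` five of the six links along that chain are already bonds. The open link is the one between C8, the methylene end of the vinyl group, and C5, the alkyne carbon that bears the nitrophenyl ring.

B: And what does each link do on the way to `O=[N+]([O-])c1cccc([C:5]([CH2:8][CH:1]=[O:4])=[C:3]=[CH2:6])c1`?

A: C8-C5 forms and O4-C6 breaks. C1-O4 rises to a double bond, which gives the aldehyde. C6-C3 rises to a double bond as well. C8-C1 drops to a single bond. C3-C5 drops from a triple to a double bond, and C5, C3 and C6 become the allene.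

B: So the chain closes on itself only at the top of the path?

A: Yes, at the saddle point the reacting atoms form a ring of six atoms. That saddle point and the minima on both sides of it were optimised at B3LYP-D3(BJ)/def2-SVP. The other levels are single points on those structures.

B: Then two things are open. How high is the climb at the level of the geometry? And how does the number differ when another level is put on the same structures?

A: The convention comes ahead of any energy: unless something else is named, an energy here is an electronic energy at B3LYP-D3(BJ)/def2-SVP in the gas phase, and a barrier is counted from the minimum at the reactant end of the path.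

B: Give me the differences, then the heights. Begin with the level that keeps the basis set of the optimisation.

A: As computed, going from B3LYP-D3(BJ)/def2-SVP to ωB97X-D/def2-SVP//B3LYP-D3(BJ)/def2-SVP, in electronic energy in the gas phase, raises the barrier, counted from the minimum at the reactant end of the path, by 6.1 kcal/mol.

B: Now the two levels with the triple-zeta basis set.

A: For one of them, going from B3LYP-D3(BJ)/def2-SVP to M06-2X/def2-TZVP//B3LYP-D3(BJ)/def2-SVP, in electronic energy in the gas phase, raises the barrier, counted from the minimum at the reactant end of the path, by 5.9 kcal/mol. For the other, going from B3LYP-D3(BJ)/def2-SVP to ωB97M-V/def2-TZVP//B3LYP-D3(BJ)/def2-SVP, in electronic energy in the gas phase, raises the barrier, counted from the minimum at the reactant end of the path, by 4.5 kcal/mol.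

B: And the heights themselves, in that order of levels?

A: The reference point is a barrier of 28.3 kcal/mol in electronic energy above the minimum at the reactant end of the path at B3LYP-D3(BJ)/def2-SVP in the gas phase. The same-basis single point yields a barrier of 34.4 kcal/mol in electronic energy above the minimum at the reactant end of the path at ωB97X-D/def2-SVP//B3LYP-D3(BJ)/def2-SVP in the gas phase. Next stands a barrier of 34.2 kcal/mol in electronic energy above the minimum at the reactant end of the path at M06-2X/def2-TZVP//B3LYP-D3(BJ)/def2-SVP in the gas phase. The list closes with a barrier of 32.8 kcal/mol in electronic energy above the minimum at the reactant end of the path at ωB97M-V/def2-TZVP//B3LYP-D3(BJ)/def2-SVP in the gas phase.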